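I begin with the bonds in `Cc1ccc([C:4]#[C:2][CH2:3][N+:8](C)(C)[O-:7])cc1>>Cc1ccc([C:4](=[C:2]=[CH2:3])[O:7][N:8](C)C)cc1`. C4-O7 has to form. C3-N8 has to break.

I read the left side atom by atom. O7 bears the negative formal charge and is bonded to N8, which bears the positive one. N8 also has two methyl groups and C3. C3 is a methylene carbon joined to C2. C2 is triple-bonded to C4, and C4 bears a benzene ring with a methyl group opposite it.

Now the right side. O7 is bonded to C4 and to N8, and N8 still has its two methyl groups. Both formal charges are gone. C2-C3 rises to a double bond. C4-C2 is drawn triple on the left and double on the right. O7 and N8 stay joined throughout the drawing, and the pair swaps its carbon partner, from C3 to C4.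

The step drawn here, read from left to right, is a [2,3] shift of propargylamine N-oxides to O-allenyl hydroxylamines.

I want the height of this step, and I must pin down what that phrase means. How high is the saddle point? Above which minimum do I count? What becomes of the figure when the geometries stay and only the level changes?

I fix my terms: the level is ωB97M-V/def2-TZVP//B3LYP-D3(BJ)/def2-SVP in the gas phase and the energies are given in electronic energy, unless something else is named; a barrier is counted from the reactant at its lowest located minimum.

On those terms, the step has a barrier above the reactant at its lowest located minimum, in electronic energy at ωB97M-V/def2-TZVP//B3LYP-D3(BJ)/def2-SVP in the gas phase that comes to 23.5 kcal/mol.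

Next, the starting point. The reactant at its lowest located minimum is one zero. The minimum at the reactant end of the path is a zero of its own, and I count from it now. The same saddle point then has a barrier above the minimum at the reactant end of the path, in electronic energy at ωB97M-V/def2-TZVP//B3LYP-D3(BJ)/def2-SVP in the gas phase that comes to 20.7 kcal/mol.

Now I keep the structures and change the level. One set of structures, the saddle point and the minima on both sides as optimised at B3LYP-D3(BJ)/def2-SVP, gives a barrier in electronic energy above the reactant at its lowest located minimum in the gas phase of 13.5 kcal/mol at B3LYP-D3(BJ)/def2-SVP, 14.6 kcal/mol at B3LYP-D3(BJ)/6-31G(d), 17.2 kcal/mol at B3LYP-D3(BJ)/def2-TZVP, 26.1 kcal/mol at M06-2X/def2-TZVP and 23.5 kcal/mol at ωB97M-V/def2-TZVP.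

I take the shifts one at a time, each against the level of the geometries. In the calculation, going from B3LYP-D3(BJ)/def2-SVP to B3LYP-D3(BJ)/6-31G(d)//B3LYP-D3(BJ)/def2-SVP, in electronic energy in the gas phase, raises the barrier, counted from the reactant at its lowest located minimum, by 1.1 kcal/mol. Next, going from B3LYP-D3(BJ)/def2-SVP to B3LYP-D3(BJ)/def2-TZVP//B3LYP-D3(BJ)/def2-SVP, in electronic energy in the gas phase, raises the barrier, counted from the reactant at its lowest located minimum, by 3.7 kcal/mol. Then, going from B3LYP-D3(BJ)/def2-SVP to M06-2X/def2-TZVP//B3LYP-D3(BJ)/def2-SVP, in electronic energy in the gas phase, raises the barrier, counted from the reactant at its lowest located minimum, by 12.6 kcal/mol.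

Last question: where does the step lead? I look at the right-hand structure, with its new carbon-oxygen bond.

The step has a -21.9 kcal/mol reaction energy between the minima at the two ends of the path, in electronic energy at B3LYP-D3(BJ)/def2-SVP in the gas phase.

It also has a -15.3 kcal/mol reaction energy between the minima at the two ends of the path, in electronic energy at ωB97M-V/def2-TZVP//B3LYP-D3(BJ)/def2-SVP in the gas phase.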